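Which bonds have to be made and broken in `COC(=O)C[C:1]#[N+:7][S-:6].C[Se][CH:9]=[CH2:4]>>COC(=O)C[C:1]1=[N:7][S:6][C@H:9]([Se]C)[CH2:4]1`? C1-C4 and S6-C9 are the two bonds that form. C1-N7 drops from a triple to a double bond, and C4-C9 drops to a single bond. Neither partner loses an atom: everything drawn on the left stands again on the right.

What does each partner bring? The first partner is a nitrile sulfide: a chain of three atoms, C1, N7 and S6, with a formal positive charge on N7 and a formal negative charge on S6. C1 also carries a methylene group, and that methylene links it to the methyl ester group. The second partner is methyl vinyl selenide. Its double bond runs from C9, which carries the selenium and that atom's methyl group, to C4, a methylene end.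

Which end goes where? C1 joins C4, and S6 joins C9. Sulfur thus ends up on the carbon that bears selenium, and the methylene end ends up on the carbon that bears the ester side chain.

What ring results? The drawn product holds a five-membered ring of three carbons, one nitrogen and one sulfur. Its atoms run S6, C9, C4, C1, N7 and back to S6. The nitrogen-sulfur bond of the chain stays in place and becomes a ring bond. C1-N7 stands in the ring as its one double bond, and the product bears no formal charge on N7 or S6.

What becomes of C9? It passes from a doubly bonded carbon with one hydrogen to a carbon with four different neighbours: S6, selenium, C4 and hydrogen. The product is drawn as one of its two mirror forms.

How high is the barrier to this ring closure?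

Energies are electronic, at B3LYP-D3(BJ)/def2-SVP; the barrier is counted from the complex of the two partners; each number in a solvent rests on single points at the gas-phase geometries and is set against the gas phase; 0.5 kcal/mol or less counts as about the same.

For the addition of these two partners, the calculation gives a barrier of 11.9 kcal/mol in the gas phase.

In acetonitrile the conductor-like model raises the barrier by 0.1 kcal/mol and SMD raises it by 0.9 kcal/mol: the first counts as about the same as in the gas phase.

In toluene the conductor-like model leaves the barrier unchanged to the tenth of a kcal/mol and SMD raises it by 1.0 kcal/mol: the first counts as about the same as in the gas phase.

Acetonitrile and toluene leave the barrier about where the other does, 0.1 kcal/mol apart, both in the conductor-like model.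

Charges are IAO charges.

The labelled atoms are C1, N7 and S6 of the nitrile sulfide and C9 and C4 of the vinyl group, where C1-C4 and S6-C9 form, C1-N7 drops to a double bond and C4-C9 drops to a single bond.

The labelled atoms bear about as much charge, whatever its sign, at the transition state as at the reactant end of the path.

Of every 100 steps computed alike whose labelled atoms bear about as much charge, signs aside, at the transition state, acetonitrile in the conductor-like model lowers the barrier in 48, leaves it about the same in 35 and raises it in 17: this step is one of the 35 with about the same barrier; in SMD acetonitrile raises this step's barrier.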